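`COC(=O)[C:5](C(C)=O)=[N+:4]=[N-:3].C[C:1]#[C:2]Br`

How does this diazo compound react with a bromoalkyne, and how high is its barrier?

The ring in which the bonds change has five reacting atoms at the saddle point, C5, N4, N3, C1 and C2, and all of them are labelled in the reaction as drawn: `COC(=O)[C:5](C(C)=O)=[N+:4]=[N-:3].C[C:1]#[C:2]Br>>COC(=O)[C@:5]1(C(C)=O)[N:4]=[N:3][C:1](C)=[C:2]1Br`. As drawn, from left to right, this step is a 1,3-dipolar cycloaddition of a diazo compound to an alkyne.

Take the diazo compound first, `COC(=O)[C:5](=[N+:4]=[N-:3])C(C)=O`. Its carbon C5 bears two groups besides the diazo unit: a methyl ester group and an acetyl group. C5 has a double bond to N4, and N4 has a double bond to N3. The drawing puts a formal positive charge on N4 and a formal negative charge on N3. The chain of three atoms C5, N4 and N3 is the part of this molecule that reacts, and the ester and acetyl groups are drawn unchanged on both sides of the arrow.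

The partner, `C[C:1]#[C:2]Br`, is a short alkyne. Its triple bond links C1 and C2. C1 bears a methyl group, C2 bears a bromine atom, and the two ends of the triple bond differ.

The labels say which end meets which. C5-C2 forms between the diazo carbon and the alkyne carbon with the bromine. N3-C1 forms between the terminal nitrogen and the alkyne carbon with the methyl group. In the same step, C5-N4 drops to a single bond and C2-C1 drops to a double bond. N4-N3 is drawn as a double bond on both sides of the arrow.

What is new in the product, `COC(=O)[C@:5]1(C(C)=O)[N:4]=[N:3][C:1](C)=[C:2]1Br`, is an uncharged ring of five atoms. In it C5 has four different neighbours, the ester group, the acetyl group, N4 and C2, and is drawn with a defined configuration, while C1 keeps its methyl group and C2 its bromine atom on the ring's carbon-carbon double bond.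

Both barriers count from the separated molecules, at B3LYP-D3(BJ)/def2-SVP, with geometries and harmonic frequencies of that level, as ideal gases at 298.15 K and 1 atm each; in this class two molecules meet at the saddle point. A Gibbs free energy of activation adds to the electronic barrier the changes in zero-point energy, thermal enthalpy and, times minus the temperature, entropy. The barrier goes from 21.7 kcal/mol in electronic energy to 33.7 kcal/mol in free energy: by +12.0 kcal/mol. By itself the entropy term is +11.9 kcal/mol: two molecules that moved freely are one unit at the saddle point, and that motion is now vibration. Over 227 counted reactions of the class: a median of +12.8 kcal/mol, +11.6 kcal/mol to +14.4 kcal/mol for four in five; here it lies inside that range. For a further reaction of the class: its electronic barrier plus 12.8 kcal/mol, margin 1.6 kcal/mol: enough in at least four of five counted reactions. Here: 34.5 kcal/mol by the sum, 33.7 kcal/mol by the calculation: 0.8 kcal/mol apart, inside the margin.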